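`CS[c:9]1o[cH:3][cH:4][cH:6]1.C1COC([CH:5]=[O:2])O1`

Which groups sit on the atoms that will react? In the first molecule, a five-membered ring with one oxygen, C9 stands next to that oxygen and carries a sulfur atom with a methyl group on it. C3 stands on the other side of the same oxygen and carries a hydrogen. In the second molecule, C5 is an aldehyde carbon: it carries a hydrogen, is double-bonded to O2, and is attached to a five-membered ring with two oxygens.

What joins these two molecules? The reaction as drawn is `CS[c:9]1o[cH:3][cH:4][cH:6]1.C1COC([CH:5]=[O:2])O1>>CS[C@@:9]12O[C@@H:3]([CH:4]=[CH:6]1)[C@@H:5](C1OCCO1)[O:2]2`.

As drawn, from left to right, this step is a hetero-Diels-Alder reaction of a diene with a heterodienophile.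

Which bonds change? C3-C5 forms, and C9-O2 forms. Between these new bonds, C4-C6 rises to a double bond, while C3-C4 and C6-C9 each drop to a single bond. C5-O2 also drops to a single bond. At the transition state, which is endo, the reacting atoms form a ring of six atoms.

How high is that saddle point? One saddle point can be quoted as several different numbers, all correct. The level is ωB97M-V/def2-TZVP//B3LYP-D3(BJ)/def2-SVP in the gas phase, the energies are given in electronic energy and a barrier is counted from the separated molecules, unless something else is named. The calculation finds a barrier of 13.9 kcal/mol at ωB97M-V/def2-TZVP//B3LYP-D3(BJ)/def2-SVP in the gas phase, in electronic energy, above the separated molecules.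

What does the same saddle point give at other levels of theory? Level after level on the same structures (the saddle point and the minima on both sides, from B3LYP-D3(BJ)/def2-SVP), the barrier in electronic energy above the separated molecules in the gas phase reads 9.9 kcal/mol at B3LYP-D3(BJ)/def2-SVP, 15.8 kcal/mol at M06-2X/def2-TZVP, 6.4 kcal/mol at PBE0-D3(BJ)/def2-SVP, 17.4 kcal/mol at ωB97X-D/def2-TZVP and 13.9 kcal/mol at ωB97M-V/def2-TZVP.

How far does each of the other figures stand from the one at the level of the geometry? In the calculation, going from B3LYP-D3(BJ)/def2-SVP to M06-2X/def2-TZVP//B3LYP-D3(BJ)/def2-SVP, in electronic energy in the gas phase, raises the barrier, counted from the separated molecules, by 5.9 kcal/mol. Likewise, going from B3LYP-D3(BJ)/def2-SVP to ωB97X-D/def2-TZVP//B3LYP-D3(BJ)/def2-SVP, in electronic energy in the gas phase, raises the barrier, counted from the separated molecules, by 7.5 kcal/mol. On the other side, going from B3LYP-D3(BJ)/def2-SVP to PBE0-D3(BJ)/def2-SVP//B3LYP-D3(BJ)/def2-SVP, in electronic energy in the gas phase, lowers the barrier, counted from the separated molecules, by 3.5 kcal/mol.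

Where does the step lead, once both new bonds stand in the product?

The path closes with a reaction energy of 8.1 kcal/mol at B3LYP-D3(BJ)/def2-SVP in the gas phase, in electronic energy, between the minima at the two ends of the path.

The step also carries a reaction energy of 1.8 kcal/mol at ωB97M-V/def2-TZVP//B3LYP-D3(BJ)/def2-SVP in the gas phase, in electronic energy, between the minima at the two ends of the path.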